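How much of the new ring exists at the top of the climb in this step, and how high is that top?

The step as drawn: `CC[N+:2](=[CH2:3])[O-:1].CC[CH:8]=[S:5]>>CC[N:2]1[CH2:3][S:5][C@H:8](CC)[O:1]1`.

As drawn, from left to right, this step is a 1,3-dipolar cycloaddition of a nitrone to a thiocarbonyl group.

Partner A is `[CH2:3]=[N+:2]([O-:1])CC`, which bears O1, N2 and C3, and partner B is `CC[CH:8]=[S:5]`, which bears S5 and C8.

Reading the structures: in partner A, N2 carries an ethyl group, a double bond to C3 and a single bond to O1, with a formal plus charge on N2 and a formal minus charge on O1. C3 is a methylene end. In partner B, C8 carries an ethyl group and a hydrogen and is double-bonded to S5, which has no other substituent. Two bonds form: C3-S5 and O1-C8. C3-N2 drops to a single bond, and S5-C8 drops to a single bond. The product is a ring of five atoms, running N2, C3, S5, C8, O1, with the ethyl groups on N2 and C8.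

Open points: how long are the two new contacts at the transition state, how much of the bond change has happened there, and which partner hands over charge?

The shape is endo, with the reacting atoms forming a ring of five atoms. The optimised structure has C3-S5 at 2.58 Å and O1-C8 at 2.07 Å at the transition state. For comparison, the finished ring has a C3-S5 distance of 1.87 Å at the product end of the path and an O1-C8 distance of 1.45 Å.

Now the bonding. By bond order is meant the Wiberg bond order in the IAO basis, by charge the IAO charge, at B3LYP-D3(BJ)/def2-SVP. The bond order of O1-C8 at the transition state, 0.35, is larger than that of C3-S5, 0.28. The two forming bonds have made 28% of their change in bond order on average at the transition state. How even is the pair? The calculation gives a synchronicity of 0.88 at the transition state.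

And the bonds already present in the partners? The same structure has C3-N2 with a bond order of 1.49 at the transition state, S5-C8 with a bond order of 1.54 and N2-O1 with a bond order of 1.20.

Where does this point lie between the two ends of the path? The transition state is early.

Which partner gives electrons? Partner A has given up 0.13 e of charge at the transition state, and partner B has taken up 0.13 e of charge at the transition state. Which pair of frontier orbitals lies closer? The gap from the HOMO of partner B to the LUMO of partner A at B3LYP-D3(BJ)/def2-SVP, 5.3 eV, is larger than the gap from the HOMO of partner A to the LUMO of partner B at B3LYP-D3(BJ)/def2-SVP, 3.9 eV.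

Energies next. The setting, unless another is named: free energy (harmonic, 1 atm), ωB97M-V/def2-TZVP//B3LYP-D3(BJ)/def2-SVP, the gas phase, with a barrier measured from the separated molecules.

How high is the climb? The calculation gives an 11.3 kcal/mol barrier at ωB97M-V/def2-TZVP//B3LYP-D3(BJ)/def2-SVP in the gas phase, in free energy (harmonic, 1 atm), above the separated molecules.

What does bending each partner into shape cost? The electronic distortion energy of partner B at B3LYP-D3(BJ)/def2-SVP in the gas phase, 6.2 kcal/mol, is smaller than that of partner A, 8.2 kcal/mol. Once bent, the partners meet with an electronic interaction energy of -21.8 kcal/mol between the two distorted partners at the transition state at B3LYP-D3(BJ)/def2-SVP in the gas phase.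

Where does the step end? The two sides are separated by a reaction energy of -17.5 kcal/mol at ωB97M-V/def2-TZVP//B3LYP-D3(BJ)/def2-SVP in the gas phase, in free energy (harmonic, 1 atm), between the separate, relaxed molecules of the two sides.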